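`C[C:7]1=[C:3](c2ccoc2)[CH2:5][C:8](=[O:1])[CH2:9]1`

Look first at the ketone and what sits around it. C8 is the carbonyl carbon, double-bonded to O1, and it has a methylene carbon on each side, C5 and C9. Next to those stand the two carbons of the ring double bond: C3 carries a furan ring and C7 carries a methyl group. The ring itself has five atoms. The reaction as drawn is `C[C:7]1=[C:3](c2ccoc2)[CH2:5][C:8](=[O:1])[CH2:9]1>>C[C:7]([C:3](c1ccoc1)=[CH2:5])=[CH2:9].[C-:8]#[O+:1]`. The step drawn here, read from left to right, is a cheletropic loss of carbon monoxide from a cyclic ketone to a diene. Read off the drawing, C5-C8 and C9-C8 break and C8 leaves with O1 as carbon monoxide. C5-C3 and C7-C9 rise to double bonds, and C3-C7 drops to a single bond, which gives a diene with methylene ends.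

From these structures the forecaster reasoned that carbon monoxide was a poor fragment to lose. It expected the methyl group and the furan ring to help the forming diene, and it expected the furan ring to ease both the barrier and the reaction energy somewhat. The two groups should also twist the diene and take back part of that gain. The forecaster reasoned that two carbon-carbon single bonds were traded for one extra pi bond and a stronger carbon-oxygen bond. That trade should leave the step uphill in electronic energy.

To put numbers on this, the level is ωB97M-V/def2-TZVP//B3LYP-D3(BJ)/def2-SVP in the gas phase and the energies are given in electronic energy, unless something else is named; a barrier is counted from the reactant at its lowest located minimum. For this step the calculation gives a 58.8 kcal/mol barrier in electronic energy above the reactant at its lowest located minimum at ωB97M-V/def2-TZVP//B3LYP-D3(BJ)/def2-SVP in the gas phase. The blind forecast of 49.0 kcal/mol for the barrier in electronic energy above the reactant at its lowest located minimum at ωB97M-V/def2-TZVP//B3LYP-D3(BJ)/def2-SVP in the gas phase came out 9.8 kcal/mol too low.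

The same structures can be rescored with other methods. The barrier in electronic energy above the reactant at its lowest located minimum in the gas phase, always with the saddle point and the minima on both sides as optimised at B3LYP-D3(BJ)/def2-SVP, comes to 57.1 kcal/mol at B3LYP-D3(BJ)/def2-SVP, 56.5 kcal/mol at M06-2X/6-311+G(d,p), 64.4 kcal/mol at PBE0-D3(BJ)/def2-SVP, 65.5 kcal/mol at ωB97X-D/def2-SVP and 58.8 kcal/mol at ωB97M-V/def2-TZVP. Each of these can be set beside the method that produced the geometries. In the first comparison, going from B3LYP-D3(BJ)/def2-SVP to M06-2X/6-311+G(d,p)//B3LYP-D3(BJ)/def2-SVP, in electronic energy in the gas phase, moves the barrier, counted from the reactant at its lowest located minimum, by 0.7 kcal/mol, which counts as about the same. In the second, going from B3LYP-D3(BJ)/def2-SVP to PBE0-D3(BJ)/def2-SVP//B3LYP-D3(BJ)/def2-SVP, in electronic energy in the gas phase, raises the barrier, counted from the reactant at its lowest located minimum, by 7.3 kcal/mol. And in the third, going from B3LYP-D3(BJ)/def2-SVP to ωB97X-D/def2-SVP//B3LYP-D3(BJ)/def2-SVP, in electronic energy in the gas phase, raises the barrier, counted from the reactant at its lowest located minimum, by 8.4 kcal/mol.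

Last come two solvents, each with two continuum models. For the first solvent, going from the gas phase to a conductor-like polarizable continuum model of toluene at B3LYP-D3(BJ)/def2-SVP, in electronic energy, raises the barrier, counted from the reactant at its lowest located minimum, by 1.3 kcal/mol. With its second model, going from the gas phase to the SMD (solvation model based on density) continuum model of toluene at B3LYP-D3(BJ)/def2-SVP, in electronic energy, raises the barrier, counted from the reactant at its lowest located minimum, by 3.5 kcal/mol. For the other solvent, going from the gas phase to a conductor-like polarizable continuum model of acetonitrile at B3LYP-D3(BJ)/def2-SVP, in electronic energy, raises the barrier, counted from the reactant at its lowest located minimum, by 2.3 kcal/mol. With the second model for that solvent, going from the gas phase to the SMD (solvation model based on density) continuum model of acetonitrile at B3LYP-D3(BJ)/def2-SVP, in electronic energy, raises the barrier, counted from the reactant at its lowest located minimum, by 4.3 kcal/mol.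

The step ends on the diene and carbon monoxide. The calculation finds a reaction energy of 26.2 kcal/mol in electronic energy between the minima at the two ends of the path at ωB97M-V/def2-TZVP//B3LYP-D3(BJ)/def2-SVP in the gas phase. Beside it stands a reaction energy of 27.8 kcal/mol in electronic energy between the separate, relaxed molecules of the two sides at ωB97M-V/def2-TZVP//B3LYP-D3(BJ)/def2-SVP in the gas phase. The blind forecast of 8.0 kcal/mol for the reaction energy in electronic energy between the separate, relaxed molecules of the two sides at ωB97M-V/def2-TZVP//B3LYP-D3(BJ)/def2-SVP in the gas phase came out 19.8 kcal/mol too low.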